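Problem. Take the ring expansion `C=C1C[C:2](=O)[CH:8]1[CH:7]=[C:6]=O>>C=C1C[C:2](=O)[C:6](=O)[CH:7]=[CH:8]1`, in which one molecule gives one molecule. How high is the barrier, and what is the reaction energy? For the convention, energies are given in electronic energy at B3LYP-D3/TZVP in the gas phase, unless something else is named, and a barrier is counted from the reactant as the data set optimised it on its own. The saddle point and the energies, at B3LYP-D3/TZVP, come from the RGD1 data set, which assigned the saddle point to this reaction with a trained classifier and reports no path followed from it at a DFT level; ours, on the data set's geometries, are the bond orders and charges, at B3LYP-D3(BJ)/def2-SVP. The data set lists this step in the opposite direction: the side told here as the reactant is the one that it lists as the product, and the barrier told here is counted from the data set's own energies of the saddle point and of that side.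

Solution. I read the structures before anything else. The reactant `C=C1C[C:2](=O)[CH:8]1[CH:7]=[C:6]=O` is a four-membered carbon ring. It carries a methylene group outside the ring, and C2 is a ring ketone carbon. Next to C2 sits C8, a ring carbon with one hydrogen. C8 bears the side chain: C7, with one hydrogen, is double-bonded to C6, and C6 is double-bonded to its own oxygen. The product `C=C1C[C:2](=O)[C:6](=O)[CH:7]=[CH:8]1` is a six-membered ring. In it C2 and C6 are neighbours, each with its carbonyl oxygen, and C7 and C8 are joined by a double bond inside the ring.

Which bonds change between the two drawings? C2-C8 breaks and C2-C6 forms, so C2 gives up its ring neighbour C8 and is bonded to the end carbon of the side chain. C6-C7 drops to a single bond. C7-C8 rises to a double bond. The two side-chain carbons are taken into the ring, so four ring atoms become six. The methylene group and both carbonyl oxygens are the same in both drawings.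

What shape does the saddle point have? The reacting atoms C2, C8, C7 and C6 form a ring of four atoms. How wide is that ring where the two bonds to C2 change? The calculation gives 2.56 Å for C2-C8 and 2.25 Å for C2-C6 at the transition state.

How far has each of the two bonds come there? A note on terms: by bond order is meant the Wiberg bond order in the IAO basis, by charge the IAO charge, at B3LYP-D3(BJ)/def2-SVP on the data set's geometries. The calculation gives a C2-C8 bond order of 0.10 at the transition state and a C2-C6 bond order of 0.20. As shares of the change, C2-C8 has made 89% of its change in bond order, and C2-C6 has made 21% of its change in bond order. For the pair, the two forming and breaking bonds have made 55% of their change in bond order on average, and this is a central transition state.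

What about the two bonds of the side chain? For them the calculation gives a C6-C7 bond order of 1.30 at the transition state and a C7-C8 bond order of 1.16.

Where does the charge sit on the three carbons that trade partners? The calculation finds C2 with a charge of 0.36 e, C6 with a charge of 0.42 e and C8 with a charge of -0.28 e.

How high is the climb to this saddle point? The calculation gives a barrier in electronic energy at B3LYP-D3/TZVP in the gas phase (above the reactant as the data set optimised it on its own) that comes to 43.6 kcal/mol.

How do the two sides compare in energy? The calculation gives a reaction energy of -28.2 kcal/mol in electronic energy at B3LYP-D3/TZVP in the gas phase (between the molecules of the two sides, each as the data set optimised it on its own).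

And the way back, from the six-membered ring? For that the calculation gives a reverse barrier of 71.8 kcal/mol in electronic energy at B3LYP-D3/TZVP in the gas phase (above the product as the data set optimised it on its own).

The answer: a barrier of 43.6 kcal/mol in electronic energy at B3LYP-D3/TZVP in the gas phase (above the reactant as the data set optimised it on its own); a reaction energy of -28.2 kcal/mol in electronic energy at B3LYP-D3/TZVP in the gas phase (between the molecules of the two sides, each as the data set optimised it on its own).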